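`CC(C)(C1OCCO1)[C:8]#[CH:7].C[S:6][OH:5]>>CC(C)(C1OCCO1)[C:8](=[CH2:7])[S@:6](C)=[O:5]`

`CC(C)(c1cccc(Cl)c1)[C:8]#[CH:7].C[S:6][OH:5]>>CC(C)(c1cccc(Cl)c1)[C:8](=[CH2:7])[S@@:6](C)=[O:5]`

Each of the two reactions drawn here, read from left to right, is a syn addition of a sulfenic acid to an alkyne over five centres, giving the vinyl sulfoxide.

Both reactions share one sulfenic acid partner and one set of reacting atoms. In that partner S6 carries a methyl group and is bonded to O5, which holds H5. The other partner in each case is a terminal alkyne: C7 is the end carbon and bears its own hydrogen, C8 is the inner carbon, and C7-C8 is drawn as a triple bond. C8 is bonded to a quaternary carbon that also bears two methyl groups. In each reaction C7-H5 forms, C8-S6 forms and O5-H5 breaks. C7-C8 is drawn as a double bond in the product. The one changed group stands on the quaternary carbon, so it lies one atom away from C8, on no reacting atom and next to none. In the 1,3-dioxolan-2-yl member this group is a saturated five-membered ring of three carbons and two oxygens, attached through the carbon between the two oxygens. In the 3-chlorophenyl member it is a benzene ring attached directly, with chlorine meta to the point of attachment. In each product C7 is a terminal methylene carbon, and S6, bonded to C8, holds its methyl group and is drawn with a double bond to O5.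

The numbers compared are electronic energies at B3LYP-D3(BJ)/def2-SVP; the two barriers have one kind of zero: the separated molecules; one set of geometries, from the gas phase, serves both media; a gap is called only where it is larger than 1.0 kcal/mol. For the 1,3-dioxolan-2-yl member the barrier in the gas phase is 5.3 kcal/mol, for the 3-chlorophenyl member it is 3.2 kcal/mol; between the two lies a gap of 2.1 kcal/mol, the 3-chlorophenyl member being the lower. The barriers in a conductor-like polarizable continuum model of acetonitrile are 8.9 kcal/mol for the 1,3-dioxolan-2-yl member and 6.5 kcal/mol for the 3-chlorophenyl member; the 3-chlorophenyl member's is the lower by 2.4 kcal/mol. With the change of medium the 1,3-dioxolan-2-yl member's barrier moves by +3.6 kcal/mol and the 3-chlorophenyl member's by +3.3 kcal/mol; with its sign, as the 3-chlorophenyl member's barrier less the 1,3-dioxolan-2-yl member's, the gap reads -2.1 kcal/mol and then -2.4 kcal/mol: a move of 0.3 kcal/mol. Among 212 counted pairs that 169 reactions of the class form, barriers move by 2.8 kcal/mol in the median, gaps by 0.3 kcal/mol, each taken without its sign; in eight of ten pairs the gap moves by 0.8 kcal/mol at most; among the 99 pairs with a called gap in the gas phase the order is the same in the conductor-like model of acetonitrile for 84, the other way round for none and too close to call for 15; the count holds this pair too. Turning to a further pair of the class, take the gap in the gas phase as the estimate of the gap in the conductor-like model of acetonitrile, usually to within 0.8 kcal/mol; against a gap's 0.3 kcal/mol, a barrier's own median move is 2.8 kcal/mol: twice as much or more; how true the continuum model is lies outside these numbers. This pair's gap moves by 0.3 kcal/mol, within the 0.8 kcal/mol that eight of ten keep; the pair's order holds: the 3-chlorophenyl member has the lower barrier in the gas phase and in the conductor-like model of acetonitrile.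

How often such an estimate holds was counted on some computed cases of the class; for further cases it may hold less often.

The gas-phase barriers are better taken from ωB97M-V/def2-TZVP, which on the same geometries gives 12.8 kcal/mol for the 1,3-dioxolan-2-yl member and 9.5 kcal/mol for the 3-chlorophenyl member.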